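Let us begin with what we can read off the board. We have the azide `Clc1ccc([N:9]=[N+:6]=[N-:5])cc1` and the alkene `O=[N+]([O-])[CH:8]=[CH2:2]`. On the azide, N9 carries the chloroaryl ring, N6 sits in the middle with a formal plus charge, and N5 is the bare terminal nitrogen with a formal minus charge. On the alkene, C8 carries the nitro group and one hydrogen, while C2 is a plain methylene end. Each molecule therefore offers two reacting ends, one with a substituent on it and one without. The azide brings N9 and N5, and the alkene brings C8 and C2. Both ends must find a partner, and a ring of five atoms closes through N6, with two bonds forming. There are exactly two ways of pairing the ends.

In the first pairing, written out as `Clc1ccc([N:9]=[N+:6]=[N-:5])cc1.O=[N+]([O-])[CH:8]=[CH2:2]>>O=[N+]([O-])[C@@H:8]1[N:9](c2ccc(Cl)cc2)[N:6]=[N:5][CH2:2]1`, N9-C8 forms and N5-C2 forms. The nitro group and the chloroaryl ring end up on neighbouring ring atoms. In the second pairing, written out as `Clc1ccc([N:9]=[N+:6]=[N-:5])cc1.O=[N+]([O-])[CH:8]=[CH2:2]>>O=[N+]([O-])[C@@H:8]1[N:5]=[N:6][N:9](c2ccc(Cl)cc2)[CH2:2]1`, N9-C2 forms and N5-C8 forms. Here the methylene carbon lies between the aryl nitrogen and the nitro carbon on one side of the ring, and N5 binds directly to the nitro carbon. In both drawings the double bond between C8 and C2 drops to a single bond, and so does the one between N9 and N6. The same atoms take part each time, and only the partners are swapped.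

What would one look for in the structures alone? The forecaster reasoned that the nitro group would drain the alkene and polarise its lowest empty orbital toward C2. It reasoned, mistakenly, that the highest filled orbital of the azide would have its largest lobe on N5, since N9 would share its electrons with the chloroaryl ring; in an azide the larger lobe is on the substituted nitrogen, here N9. The forecaster expected that N5 would pair with C2 and that N9 would pair with C8. In the forecaster's view the reverse pairing would make N9 lead the attack, and by the same mistake it took N9, really the azide's nucleophilic end, to be poorly nucleophilic. The forecaster expected that the substituted carbon at substituted nitrogen path would have the lower barrier, and that a definite gap would separate the two paths.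

Before any energy goes on the board, the setting, unless another is named: electronic energy, ωB97M-V/def2-TZVP//B3LYP-D3(BJ)/def2-SVP, the gas phase, with a barrier measured from the separated molecules. As to the direction of the gap, the blind forecast that the substituted carbon at substituted nitrogen path would have the lower barrier does not hold: the barrier in electronic energy above the separated molecules at ωB97M-V/def2-TZVP//B3LYP-D3(BJ)/def2-SVP in the gas phase on the substituted carbon at substituted nitrogen path, 17.2 kcal/mol, is higher than that on the substituted carbon at terminal nitrogen path, 15.3 kcal/mol. The blind forecast of 4.0 kcal/mol for the gap by which the substituted carbon at substituted nitrogen path would lie below the other, both barriers taken in electronic energy above the separated molecules at ωB97M-V/def2-TZVP//B3LYP-D3(BJ)/def2-SVP in the gas phase, came out 5.9 kcal/mol too large.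

Now we walk each path to its transition state and ask how far the two new bonds have come. By bond order is meant the Wiberg bond order in the IAO basis, by charge the IAO charge, at B3LYP-D3(BJ)/def2-SVP. We take the pairing of N9 with C8 to begin with. N9-C8 has covered 32% of the way to its product bond order at the transition state of the substituted carbon at substituted nitrogen path, and N5-C2 has covered 44% of the way to its product bond order. Then we swap the partners and look at the pairing of N9 with C2. N9-C2 has covered 42% of the way to its product bond order at the transition state of the substituted carbon at terminal nitrogen path, and N5-C8 has covered 33% of the way to its product bond order. The transition state is early in both paths.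

With both saddle points drawn, we can write the comparison of the two routes beside them. The substituted carbon at terminal nitrogen path is favoured over the substituted carbon at substituted nitrogen path, of the paths computed, and the barrier in electronic energy above the separated molecules at ωB97M-V/def2-TZVP//B3LYP-D3(BJ)/def2-SVP in the gas phase of the substituted carbon at substituted nitrogen path lies 1.9 kcal/mol above that of the substituted carbon at terminal nitrogen path.

What do the two saddle points look like in their charges? The two paths are about the same in the charge on N9 and the charge on N5, all at the transition state. That leaves the two carbons to inspect. On the pairing of N9 with C8, the calculation has C8 with a charge of -0.08 e at the transition state of the substituted carbon at substituted nitrogen path and C2 with a charge of -0.27 e. On the swapped pairing, we read C8 with a charge of -0.13 e at the transition state of the substituted carbon at terminal nitrogen path and C2 with a charge of -0.23 e.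

Next we go on to the two rings themselves, `O=[N+]([O-])[C@H]1CN=NN1c1ccc(Cl)cc1` and `O=[N+]([O-])[C@H]1CN(c2ccc(Cl)cc2)N=N1`. The reaction energy in electronic energy between the separate, relaxed molecules of the two sides at ωB97M-V/def2-TZVP//B3LYP-D3(BJ)/def2-SVP in the gas phase on the substituted carbon at terminal nitrogen path, -29.0 kcal/mol, is higher than that on the substituted carbon at substituted nitrogen path, -31.7 kcal/mol. Last on the board, the barrier in electronic energy above the separated molecules at B3LYP-D3(BJ)/def2-SVP in the gas phase on the substituted carbon at terminal nitrogen path, 10.5 kcal/mol, and that on the substituted carbon at substituted nitrogen path, 10.7 kcal/mol, are about the same.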